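`CC(O)(O)[CH:2](C)[N+:7]#[C-:1]`

Put yourself in the forecaster's seat, with only the two drawings before you. The forecaster thought at once of a group moving between the two atoms of one unit. The forecaster pictured a three-membered arrangement in which C2 would sit bridged between N7 and C1.

Let me show you what the drawings themselves say. The reactant is `CC(O)(O)[CH:2](C)[N+:7]#[C-:1]`, and the product is `CC(O)(O)[CH:2](C)[C:1]#[N:7]`. In the reactant, C2 is bonded to N7, and N7 carries a formal positive charge while C1 carries a formal negative one. In the product, C2 is bonded to C1, and no formal charges are drawn. Two bonds change between these pictures: C2-C1 forms and C2-N7 breaks. C2 also bears one hydrogen, a methyl group, and a carbon that holds two hydroxyl groups and a further methyl group. The three reacting atoms make a ring of three at the saddle point.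

How did the forecaster come to a barrier? It reasoned that the bridging carbon would be electron-deficient in that arrangement and that this should make the climb costly. The forecaster argued that the alkyl groups on the migrating carbon would steady its partial positive character and should bring the barrier down somewhat. It thought that the neighbouring carbon with its two oxygens would pull electrons away and should undo part of that help.

And the look of the saddle point? The forecaster expected a large release of energy, since it judged the product to be the sturdier arrangement. The forecaster concluded that the transition state should therefore be early. It expected C2-N7 to be only moderately stretched, and it expected C2-C1 to be long, with C2 somewhat closer to N7.

Now you can turn to the calculation.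

The energies are electronic energies at B3LYP-D3/TZVP in the gas phase, each side as the set optimised it: the energies and the saddle point come from the RGD1 data set, which assigned the saddle point to this reaction with a trained classifier and reports no path followed from it at a DFT level. Ours are the bond orders (Wiberg, IAO basis) and the IAO charges, at B3LYP-D3(BJ)/def2-SVP on the set's geometries.

Where does C2 stand at the saddle point? The geometry shows lengths of 1.91 Å for C2-C1 and 2.03 Å for C2-N7 at the transition state. The forecast that C2 would sit closer to N7 does not hold: it sits closer to C1. The bond orders come next: the calculation gives a bond order of 0.49 for C2-C1 and a bond order of 0.35 for C2-N7. On how much of its change each bond has made: C2-C1 has made 46% of its change in bond order, and C2-N7 has made 67% of its change in bond order. For the pair as a whole, on average the two forming and breaking bonds stand at 56% of their change in bond order. How is the charge spread over the ring of three? The calculation gives a charge of -0.10 e on C1, a charge of 0.01 e on C2 and a charge of -0.25 e on N7.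

How high is the climb? The calculation gives a barrier of 42.0 kcal/mol above the reactant. For the two sides set against each other it gives a -20.4 kcal/mol reaction energy. For the way back it gives a 62.3 kcal/mol reverse barrier above the product.

Now take the verdicts one at a time with me. On the barrier: the blind forecast of 38.0 kcal/mol for the barrier lies 4.0 kcal/mol under the calculated value. On the forming bond: the blind forecast of 2.05 Å for C2-C1 at the transition state is 0.14 Å longer than the calculated value and counts as a hit. On the breaking bond: the forecast of 1.85 Å for C2-N7 is 0.18 Å shorter than the calculated value. On the position of the saddle point: the blind forecast that the transition state would be early does not hold: the transition state is central.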